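Which groups sit near the reacting atoms? Nothing else can be asked until the structures are read. The propanoyl member is drawn as `CCC(=O)/[C:1]([CH:11]=[CH2:6])=[CH:10]/[CH:4]=[CH:8]\[CH3:9]>>CCC(=O)[C:1](=[CH:11]/[CH3:6])/[CH:10]=[CH:4]\[CH:8]=[CH2:9]`, the tert-butoxy member as `CC(C)(C)O/[C:1]([CH:11]=[CH2:6])=[CH:10]/[CH:4]=[CH:8]\[CH3:9]>>CC(C)(C)O[C:1](=[CH:11]/[CH3:6])/[CH:10]=[CH:4]\[CH:8]=[CH2:9]`. In both, a chain of seven carbons runs C6, C11, C1, C10, C4, C8, C9, and H9 leaves the methyl carbon C9 for the methylene end C6. The group that varies stands on C1, attached through its carbonyl carbon in one member and through oxygen in the other. Neither C6 nor C9 carries it: C1 is joined to C11, C11 is joined to C6, and four bonds of the chain separate C1 from C9. As drawn, C1-C11 rises to a double bond and C10-C1 drops to a single bond, so the atom bearing the group takes part in the shift of the double bonds, in which C10-C4 and C8-C9 also become double and C6-C11 and C4-C8 become single.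

What might a group in that position do? From the structures one would expect the propanoyl group to stabilise the planar reactant by conjugation, and that contact should weaken as the chain coils. The forecaster reasoned that this group would also draw density away from the two chain ends sharing the hydrogen. It expected the tert-butoxy group to push density toward C6 and C9 and to ease the approach to the transition state. The forecaster concluded that the tert-butoxy member would have the lower barrier, and it guessed a size for the gap.

What follows is electronic energy at ωB97M-V/def2-TZVP on geometries from B3LYP-D3(BJ)/def2-SVP in the gas phase wherever nothing else is named, with each barrier counted from the reactant at its lowest located minimum. On the direction of the effect, the blind forecast that the tert-butoxy member would have the lower barrier does not hold: the barrier in electronic energy above the reactant at its lowest located minimum at ωB97M-V/def2-TZVP//B3LYP-D3(BJ)/def2-SVP in the gas phase for the tert-butoxy member, 28.4 kcal/mol, is higher than that for the propanoyl member, 25.1 kcal/mol. The blind forecast of 2.0 kcal/mol for the gap by which the tert-butoxy member would lie below the other, both barriers taken in electronic energy above the reactant at its lowest located minimum at ωB97M-V/def2-TZVP//B3LYP-D3(BJ)/def2-SVP in the gas phase, came out 5.3 kcal/mol too large. Seen from one member to the other, the barrier in electronic energy above the reactant at its lowest located minimum at ωB97M-V/def2-TZVP//B3LYP-D3(BJ)/def2-SVP in the gas phase of the propanoyl member lies 3.3 kcal/mol below that of the tert-butoxy member.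

A gap in barriers says nothing yet about the transition states themselves. What has to be known there is how the hydrogen stands between its two carbons. The bond orders are of Wiberg's kind, in the IAO basis, at B3LYP-D3(BJ)/def2-SVP. Taking the propanoyl member, at the transition state of the propanoyl member, H9-C9 and H9-C6 are about equally far along. For the other member, H9-C9 and H9-C6 are about equally far along at the transition state of the tert-butoxy member. And the position along the path? The transition state is central in both members. Does the group leave any mark on how far the bonds have come? The two members are about the same in the mean share of their change in bond order that the two forming and breaking bonds have made, the share of its change in bond order that H9-C6 has made, the share of its change in bond order that H9-C9 has made and the synchronicity, all at the transition state.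

Where does each step end, with the former H9 on C6? The reaction energy in electronic energy between the separate, relaxed molecules of the two sides at ωB97M-V/def2-TZVP//B3LYP-D3(BJ)/def2-SVP in the gas phase for the tert-butoxy member, 1.0 kcal/mol, is higher than that for the propanoyl member, -3.1 kcal/mol. Does the gap hang on the level of theory? The barrier in electronic energy above the reactant at its lowest located minimum at B3LYP-D3(BJ)/def2-SVP in the gas phase for the propanoyl member, 19.1 kcal/mol, is lower than that for the tert-butoxy member, 22.9 kcal/mol.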